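Question: when these two molecules react, which atoms join, which bonds change, and what does the barrier of this step say about a further step of its class?

In `CC(=O)[N-:5]/[N+:1](C)=[N:3]/C` an acetyl group sits on N5, one methyl group on N1, the middle atom of the chain, and another methyl group on N3; N5 carries the formal negative charge, N1 the formal positive charge, and a double bond joins N1 to N3. In `C[C:4]#[C:6]C(F)(F)F` the two carbons of the triple bond are C4, which bears a methyl group, and C6, which bears a trifluoromethyl group. The product as drawn is `CC(=O)[N:5]1[N:1](C)[N:3](C)[C:4](C)=[C:6]1C(F)(F)F`.

The step drawn here, read from left to right, is a 1,3-dipolar cycloaddition of an azimine to an alkyne.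

N3 and N5, the two ends of the nitrogen chain, are the atoms that meet the alkyne. N3-C4 forms, joining the nitrogen that bears a methyl group to the carbon that bears a methyl group. N5-C6 forms, joining the nitrogen that bears the acetyl group to the carbon that bears the trifluoromethyl group. N3-N1 drops to a single bond. C4-C6, a triple bond in the alkyne, is a double bond in the product. The product holds a five-membered ring of three nitrogens in a row and two carbons. Each of its nitrogens has three single bonds and no formal charge.

Nothing was optimised in a solvent model: the gas-phase geometries are kept, and the energy in such a model is computed on them as they are; each barrier stands above the separated molecules; barriers are told in electronic energy, at B3LYP-D3(BJ)/def2-SVP. This step's barrier is 10.6 kcal/mol in a conductor-like polarizable continuum model of acetonitrile and 10.1 kcal/mol in the SMD (solvation model based on density) continuum model of acetonitrile: a change of -0.5 kcal/mol. In the class as counted, 418 steps, the same change of model shifts the barrier by -1.0 kcal/mol in the median, and by -1.5 kcal/mol to -0.5 kcal/mol in eight of ten; this step belongs to those counted and lies at the upper edge of that span. With a further step of the class in view, its barrier in the conductor-like model of acetonitrile less 1.0 kcal/mol stands for the one in the SMD model of acetonitrile; the margin that goes with the estimate is 0.5 kcal/mol (so far does the span reach from its median); such a margin leaves each model's own error aside. Taking this step as the case, 10.6 kcal/mol less 1.0 kcal/mol is 9.6 kcal/mol, beside 10.1 kcal/mol computed in the SMD model of acetonitrile, so that 0.5 kcal/mol lies between the two, inside the margin; with nothing taken off the gap would be the same, 0.5 kcal/mol. On the same geometries the more reliable ωB97M-V/def2-TZVP puts this step's gas-phase barrier 7.5 kcal/mol higher than B3LYP-D3(BJ)/def2-SVP does.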